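`[Pd+:3](<-[P:2](C(C)(C)C)(C(C)(C)C)c1c(cccc1)-c1ccccc1)([c:4]1ccc(cc1)-c1cc(C(=O)N[C@@H](C(=O)O)C)on1)<-[OH:6][B-:5]([c:1]1cccs1)(O)O`

The two aryl groups are a phenyl ring, bound through C4 to Pd3, and a thiophene ring, bound through C1 to B5: `[Pd+:3](<-[P:2](C(C)(C)C)(C(C)(C)C)c1c(cccc1)-c1ccccc1)([c:4]1ccc(cc1)-c1cc(C(=O)N[C@@H](C(=O)O)C)on1)<-[OH:6][B-:5]([c:1]1cccs1)(O)O>>[Pd:3]([c:4]1ccc(-c2cc(C(N[C@@H](C(O)=O)C)=O)on2)cc1)(<-[P:2](C(C)(C)C)(c1c(cccc1)-c1ccccc1)C(C)(C)C)(<-[OH:6][B:5](O)O)[c:1]1sccc1` The phenyl ring carries an isoxazole ring at its far end, and that isoxazole ring carries an amide of alanine, whose carboxylic acid stays free. Energies and structures were taken from OrbMol v2, a neural network potential. Besides C4, Pd3 holds P2 and O6, and O6 is a hydroxyl oxygen on B5, which carries two further hydroxyl groups. The phosphine is biphenylyl di-tert-butylphosphine, bound through P2. The drawing puts a positive charge on Pd3 and a negative charge on B5, and the end form carries neither charge. Which group moves between the two metal-side centres? C1 leaves B5 for Pd3. In kind, the step is a transmetalation from a bound boronate. Is C1 in contact with Pd3 from the outset? C1 already touches Pd3 at the start, though the drawing shows no bond between the two. Pd3-C1 goes from 2.46 Å before the step to 2.17 Å at the transition state and to 2.04 Å after the step. C1-B5 moves from 1.65 Å before the step to 2.02 Å at the transition state. Does O6 stay on palladium while the thiophene ring crosses over? Before the step Pd3-O6 is 2.15 Å, at the transition state 2.18 Å. What stands opposite what on palladium? Around Pd3, C1 faces P2 and O6 faces C4 at the saddle. The angle P2-Pd3-C1 is 174° at the saddle point and 175° after the step. The angle C4-Pd3-C1 passes from 106° before the step to 90° in the transition state and to 82° after the step. Both aryl groups end up on Pd3, and B5 keeps its three hydroxyl groups, with O6 still attached to the metal. What happens to the remaining bonds at the metal? Before the step Pd3-C4 is 1.99 Å, at the transition state 2.00 Å, after the step 1.99 Å. Pd3-P2 goes from 2.30 Å through 2.35 Å in the transition structure to 2.42 Å. The potential approximates ωB97M-V with def2-TZVPD. The energies of the three points come next. The measure is gas-phase electronic energy, from the starting form. The path climbs to a saddle point 9.6 kcal/mol above the start. The path was traced from one initial conformer. Counted from the start, the final form is 4.0 kcal/mol lower. The energy profile ends with 13.6 kcal/mol for the reverse step. No further arrangement of the groups round palladium was computed.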